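`CC/[N:8]=[C:5](\C)[O:7][C:4](=O)C(F)F>>CC[N:8]([C:5](C)=[O:7])[C:4](=O)C(F)F`

`CC/[N:8]=[C:5](\C)[O:7][C:4](=O)C#N>>CC[N:8]([C:5](C)=[O:7])[C:4](=O)C#N`

One class holds both reactions shown: taken from left to right as drawn, either one is a Mumm rearrangement.

The single change between the two structures is the group on C4: the difluoromethyl member carries there a carbon with two fluorine atoms and one hydrogen, and the cyano member a carbon triple-bonded to a nitrogen. The left-hand side of each reaction is one open-chain molecule. In it, N8 bears an ethyl group and is double-bonded to C5; C5 bears a methyl group and O7; and O7 is joined to the carbonyl carbon C4. The right-hand side is also one open-chain molecule, an isomer of the left-hand one. In it, N8 carries the ethyl group, C5 and C4, and C5 bears its methyl group and a carbonyl oxygen, O7. For both members, N8-C4 is a new bond on the right-hand side, and O7-C4 is lost. C5-O7 rises to a double bond, and C5-N8 drops to a single bond. The changed group stands directly on C4 on each side, and C4 is an atom whose bonds change. O7 lies two bonds from the group on the left-hand side, N8 two bonds from it on the right-hand side, and C5 three bonds from it on each side.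

A reaction energy is, for both members, the difference between the reactant and the product, each at its lowest located minimum, left-hand side subtracted from right-hand side; which member has the lower, that is the more negative, reaction energy is said only for differences above 1.0 kcal/mol; only the medium changes; the reaction energies stay electronic and at B3LYP-D3(BJ)/def2-SVP; the structures of reactants and products were optimised once, in the gas phase, and both media use them.

The reaction energies in the gas phase are -22.6 kcal/mol (the difluoromethyl member) and -22.9 kcal/mol (the cyano member), 0.3 kcal/mol from each other: no lower member is named.

For the reaction energy in a conductor-like polarizable continuum model of acetonitrile the calculation returns -21.7 kcal/mol for the difluoromethyl member and -23.2 kcal/mol for the cyano member; the two differ by 1.5 kcal/mol, with the cyano member the lower.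

Run the cyano member's reaction forwards and the difluoromethyl member's backwards, on paper: the energy of that exchange is the cyano member's reaction energy less the difluoromethyl member's.

From the gas phase to the conductor-like model of acetonitrile, +0.9 kcal/mol is the shift of the difluoromethyl member's reaction energy and -0.3 kcal/mol that of the cyano member's: the difference goes from -0.3 kcal/mol to -1.5 kcal/mol, a change of 1.2 kcal/mol.

The count for this class covers 141 pairs built from 117 reactions: signs aside, the median is 0.9 kcal/mol for a reaction energy's shift and 0.7 kcal/mol for a difference's change, and 1.1 kcal/mol bounds the change in eight pairs out of ten; of 100 pairs with a lower member in the gas phase, that member is still the lower in the conductor-like model of acetonitrile in 96, the other one in none, and the call is too close in 4; the pairs counted for the class include this pair.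

On a further pair from this class, take the difference as it stands in the gas phase and use that value in the conductor-like model of acetonitrile: eight pairs out of ten stay within 1.1 kcal/mol; of the 100 ranked pairs the ranking survives in 96; for a single reaction energy the median shift is 0.9 kcal/mol: above a difference's 0.7 kcal/mol, yet under twice that; agreement between the two settings is counted; the accuracy of the continuum model is a separate matter.

Held against that rule, this pair's difference changes by 1.2 kcal/mol, outside the rule's 1.1 kcal/mol; no ranking can be given in the gas phase; in the conductor-like model of acetonitrile the cyano member is the lower.

How often such an estimate holds was counted on some computed cases of the class; for further cases it may hold less often.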